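`[CH3:5][OH:1].COC[C:3](C(OC)OC)=[O:9]`

On the carbonyl carbon C3 sit a methoxymethyl group and a dimethoxymethyl group, and on C5 sit hydrogens and the hydroxyl oxygen O1, as the drawn reaction shows: `[CH3:5][OH:1].COC[C:3](C(OC)OC)=[O:9]>>[CH2:5]=[O:1].COC[C@H:3](C(OC)OC)[OH:9]`. The step drawn here, read from left to right, is an uncatalysed transfer of two hydrogens from an alcohol to a carbonyl group. The alcohol is methanol, `[CH3:5][OH:1]`. Its carbon C5 carries three hydrogens, one of them named H5, and its oxygen O1 carries H1. C5 bears no carbon substituent. The carbonyl partner is the ketone `COC[C:3](C(OC)OC)=[O:9]`, with C3 double-bonded to O9 and carrying no hydrogen. Each carbon next to C3 bears oxygen: the methylene carbon of the methoxymethyl group has one methoxy group, and the acetal carbon of the dimethoxymethyl group has two. Three methoxy groups therefore stand on the two neighbours of C3, and none stands on C3 itself.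

Two bonds form: H5-C3 joins the methanol hydrogen H5 to the carbonyl carbon, and H1-O9 joins the hydroxyl hydrogen H1 to the carbonyl oxygen. Two bonds break: H5-C5 and O1-H1. H5 thus passes from carbon to carbon, and H1 passes from oxygen to oxygen. C5-O1 rises to a double bond, which gives formaldehyde, `[CH2:5]=[O:1]`, with the two unnamed hydrogens still on C5. C3-O9 drops to a single bond, which gives the secondary alcohol `COC[C@H:3](C(OC)OC)[OH:9]`. In that product C3 carries the former H5, the hydroxyl oxygen O9 with the former H1, the methoxymethyl group and the dimethoxymethyl group. These are four different groups, so C3 is a stereocentre, and it is drawn with one configuration. The bonds from C3 to its two carbon neighbours stay in place, and the three methoxy groups keep all their bonds as drawn. Energies are electronic, at B3LYP-D3(BJ)/def2-SVP in the gas phase, counted from the complex of the two partners; how far a bond has come means the share made of its change in Wiberg bond order between the path's two ends. The barrier comes to 28.2 kcal/mol, the reaction energy to +2.5 kcal/mol. The saddle point has H5-C3 at 1.34 Å (bond order 0.45), H1-O9 at 1.18 Å (bond order 0.45), H5-C5 at 1.34 Å (bond order 0.47) and O1-H1 at 1.21 Å (bond order 0.42). There the four forming and breaking bonds have come 51% of their way on the mean; in its class, 93 steps computed alike, the median is 51% and eight of ten lie between 48% and 53%: this step lies inside that span. Cut in two at their median reaction energy, +5.8 kcal/mol, these steps part so: the less uphill half has its saddle points at a median of 50%, the other half at 52%: in this class the bonds have come less far at the saddle points of the less uphill steps; this step is of the less uphill half. Three classes, computed alike and ordered by their median reaction energies, each with that median and, behind it, the median of how far the bonds have come at its saddle points: 180 steps of the kind a hydride shift from boron to carbon in the Lewis adduct of a borane and a carbonyl compound: -37.6 kcal/mol, 11%; 376 steps of the kind a [2+2] cycloaddition of a ketene with a carbonyl compound to a beta-lactone: -30.4 kcal/mol, 34%; this step's own class, 93 steps: +5.8 kcal/mol, 51%. In this step's class the bonds have come within 3 points of the class's median in eight of ten or more of the steps: so much to allow for on a next step of the class; less far the less uphill that next step is.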